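What could the forecaster see, and what was hidden from it? It had the two drawn structures, the reactant `CCOC(=O)[CH2:1]/[CH:8]=[CH:9]\[CH:4]=[CH2:2]` and the product `CCOC(=O)/[CH:1]=[CH:8]/[CH:9]=[CH:4]\[CH3:2]`, the list of bonds that change, and the shape asked for at the saddle point, with the ester carbonyl group s-cis to the forming C1-C8 double bond. It had no energy, no length and no bond order from the calculation.

What do the drawings alone say? C1 carries the ester group and the hydrogen H1. C2 is the methylene end of the diene. H1-C1 breaks and H1-C2 forms. C1-C8 rises to a double bond, and so does C9-C4. C8-C9 drops to a single bond, and so does C4-C2. In the product the new diene stands next to the carbonyl group of the ester.

How high did the forecaster think the climb would be? The forecaster reasoned that a shift of this type in a plain pentadiene has a certain intrinsic barrier, because the cost of the breaking bond to hydrogen would be only partly repaid at the saddle point. It reasoned that the ester group on C1 should weaken the bond to H1. It also expected the product to be the more stable side, since its diene would be conjugated with the carbonyl group. Both effects, the forecaster argued, should take something off the intrinsic value.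

Where on the way of the hydrogen did it place the saddle point? The forecaster pictured H1 bridging the two carbon atoms. It thought that the push toward the product should leave the forming bond the longer of the two. The forecaster judged the difference too slight to count, so the position was guessed as central.

Now to the optimised saddle point, and to the forming bond. The structure has H1-C2 measuring 1.45 Å at the transition state, and the forecast of 1.48 Å for H1-C2 was 0.03 Å too long, which counts as a hit.

What about the bond that H1 leaves? At the reactant end the calculation starts from H1-C1 measuring 1.10 Å at the reactant end of the path. The saddle point then has H1-C1 measuring 1.42 Å at the transition state. The forecast of 1.38 Å for H1-C1 was 0.04 Å too short, which counts as a hit.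

How is the motion over the saddle shared between these two bonds? The structure has a single imaginary frequency of 1579i cm-1. Within that mode, of the stretching of the two forming and breaking bonds in the imaginary mode, H1-C2 makes up 48%, and of the stretching of the two forming and breaking bonds in the imaginary mode, H1-C1 makes up 52%.

How far has each bond come in terms of bond order? A word on the scheme is needed here: the charges are IAO charges and the bond orders are of Wiberg's kind, in the IAO basis, at B3LYP-D3(BJ)/def2-SVP. By that count, H1-C2 has covered 46% of the way to its product bond order at the transition state, while H1-C1 has covered 50% of the way to its product bond order. For the pair, the two forming and breaking bonds have made 48% of their change in bond order on average. On the carbon chain the calculation finds a C1-C8 bond order of 1.30, a C8-C9 bond order of 1.50 and a C9-C4 bond order of 1.42. The chain ends with a C4-C2 bond order of 1.42. As to where the saddle point lies, the blind forecast that the transition state would be central holds: the saddle point is central.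

What does the step return in energy? For all energies that come now, the level is ωB97M-V/def2-TZVP//B3LYP-D3(BJ)/def2-SVP in the gas phase and the energies are given in electronic energy, unless something else is named; a barrier is counted from the reactant at its lowest located minimum. Between the two sides the calculation gives a reaction energy in electronic energy between the separate, relaxed molecules of the two sides at ωB97M-V/def2-TZVP//B3LYP-D3(BJ)/def2-SVP in the gas phase that comes to -4.9 kcal/mol.

Does a surrounding medium touch the climb? For the toluene model, going from the gas phase to the SMD (solvation model based on density) continuum model of toluene at B3LYP-D3(BJ)/def2-SVP, in electronic energy, moves the barrier, counted from the reactant at its lowest located minimum, by 0.3 kcal/mol, which counts as about the same. For the acetonitrile model, going from the gas phase to the SMD (solvation model based on density) continuum model of acetonitrile at B3LYP-D3(BJ)/def2-SVP, in electronic energy, moves the barrier, counted from the reactant at its lowest located minimum, by 0.2 kcal/mol, which counts as about the same.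

How high, finally, is the barrier itself? On the same geometries, one functional yields a barrier in electronic energy above the reactant at its lowest located minimum at PBE0-D3(BJ)/def2-SVP//B3LYP-D3(BJ)/def2-SVP in the gas phase that comes to 29.0 kcal/mol. The level of the geometries itself has a barrier in electronic energy above the reactant at its lowest located minimum at B3LYP-D3(BJ)/def2-SVP in the gas phase that comes to 31.1 kcal/mol. The reference level arrives at a barrier in electronic energy above the reactant at its lowest located minimum at ωB97M-V/def2-TZVP//B3LYP-D3(BJ)/def2-SVP in the gas phase that comes to 35.1 kcal/mol. Against this value, the blind forecast of 32.0 kcal/mol for the barrier in electronic energy above the reactant at its lowest located minimum at ωB97M-V/def2-TZVP//B3LYP-D3(BJ)/def2-SVP in the gas phase was 3.1 kcal/mol too low.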